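How high is the barrier of the step `O=C(NCc1cccc(-c2ccccc2)c1)c1ccc(-n2c(c([c:6][nH]2)N(C[CH:8]=[CH2:7])C(C)=O)=O)cc1>>C(NCc1cccc(-c2ccccc2)c1)(=O)c1ccc(-n2c(c3N(C[CH:8][CH2:7][c:6]3[nH]2)C(=O)C)=O)cc1`, and how long is C7-C6 at its transition state?

In the reactant, C6 is a carbon of the five-membered ring that bears no hydrogen and carries the unpaired electron. It sits between the ring nitrogen that bears hydrogen and the ring carbon that bears the amide nitrogen. That amide nitrogen carries an acetyl group and the allyl group, whose terminal carbon is C7 and whose inner carbon is C8. As drawn, C7-C6 forms and C7-C8 falls to a single bond; in the product C8 carries the unpaired electron. The change drawn is an attack of an aryl radical on an allyl group that makes a six-membered ring.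

The forecaster reasoned that the radical at C6 would be very reactive because its unpaired electron would receive no delocalisation from the ring. It expected an intrinsically easy addition to the terminal alkene carbon. The forecaster expected the tether to add a cost. It argued that the allyl group would have to reach farther on a five-membered ring, and that bringing the chain into place would lose some conjugation. The forecaster concluded that the transition state should be early, with a long forming bond.

The reactant has C7-C8 measuring 1.33 Å at the start of the path. The optimised saddle point shows a C7-C6 distance of 2.41 Å at the saddle, with C7-C8 at 1.34 Å in the transition structure. On the forming bond, the forecast of 2.30 Å for C7-C6 ended up 0.11 Å too short. The product has C7-C6 of length 1.49 Å at the path's product end, beside C7-C8 measuring 1.49 Å at the end of the path.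

Now the energies. The scale is gas-phase electronic energy, from the minimum at the start of the path. The neural network potential OrbMol v2 supplied both geometries and energies. The calculation gives a barrier of 2.3 kcal/mol. The blind guess of 8.5 kcal/mol for the barrier lay 6.2 kcal/mol too high. For the whole step, the computed result is a -41.8 kcal/mol reaction energy between the path's two minima. The barrier belongs to one starting conformer. The potential imitates ωB97M-V in def2-TZVPD.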